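In `C[c:4]1[n:9][cH:2][cH:11][n:8][n:3]1`, C4 carries the methyl group and has the ring nitrogens N3 and N9 as neighbours, while C11 carries a hydrogen and has N8 and C2 as neighbours. In `FC(F)(F)C(F)(F)[CH:10]=[CH2:1]`, C10 carries the pentafluoroethyl group and one hydrogen, and C1 is a plain methylene end. So one new bond joins the ring carbon with the methyl group to the carbon with the pentafluoroethyl group, and the other joins a ring carbon with a hydrogen to the methylene end. The drawn product is `C[C@@:4]12[N:9]=[CH:2][C@@H:11]([N:8]=[N:3]1)[CH2:1][C@@H:10]2C(F)(F)C(F)(F)F`.

The step drawn here, read from left to right, is a Diels-Alder reaction of an azine with an alkene.

Two bonds form, C4-C10 and C11-C1. C4 and C11 stand opposite each other in the ring, with two atoms on either route between them. In the product they are linked by three routes: through N3 and N8, through N9 and C2, and through C10 and C1. N3-N8 rises to a double bond, as does N9-C2, and C10-C1 drops to a single bond. C4-N3, C4-N9, N8-C11 and C2-C11 each drop to a single bond. What the drawing leaves open is the energy along the path and the place of the transition state on it.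

Barriers are counted from the complex of the two partners; unless something else is named they are given in electronic energy, in the gas phase, at B3LYP-D3(BJ)/def2-SVP. Bond orders are Wiberg bond orders in the IAO basis. Start with the distances from C4 to C10 and from C11 to C1: at 3% of the stretch of the path in which the bonds change the electronic energy at B3LYP-D3(BJ)/def2-SVP in the gas phase is 11.4 kcal/mol above the complex of the two partners, with C4-C10 at 2.66 Å (bond order 0.05), C11-C1 at 2.57 Å (0.06).

Where, on the way to the new bonds at C4 and C11, does the transition state lie? The transition state comes at 52% of the stretch of the path in which the bonds change. What does it cost to take C10 onto C4 and C1 onto C11? The calculation gives a 23.9 kcal/mol barrier in electronic energy above the complex of the two partners at B3LYP-D3(BJ)/def2-SVP in the gas phase, next to a 26.5 kcal/mol barrier in electronic energy above the complex of the two partners at ωB97M-V/def2-TZVP//B3LYP-D3(BJ)/def2-SVP in the gas phase. How far have the bonds around C4 and C11 come at the transition state? Judged by how far the bond changes have come at the transition state, 43% on average (under 40% early, over 60% late), the transition state is central; the per cent of the stretch says where it lies on the way, which is another measure. The path runs in one stage.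

Now look at C4-C10 and C11-C1: at 98% of the stretch of the path in which the bonds change the electronic energy at B3LYP-D3(BJ)/def2-SVP in the gas phase is 0.3 kcal/mol above the complex of the two partners, with C4-C10 at 1.77 Å (bond order 0.84), C11-C1 at 1.59 Å (0.92). At 98% of that stretch the path is not yet at its end: the energy there lies 7.7 kcal/mol above the minimum at the product end of the path. The step has a reaction energy in electronic energy between the minima at the two ends of the path at B3LYP-D3(BJ)/def2-SVP in the gas phase that comes to -7.4 kcal/mol.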